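`CO[C:1]1=[CH:6][C@H:7]2[O:8][C:2](=O)[C@@H:4]1[C:3](OC)=[C:9]2C>>CO[c:1]1[cH:6][cH:7][c:9](C)[c:3](OC)[cH:4]1.O=[C:2]=[O:8]`

`CO[C:1]1=[CH:6][C@@H:7]2[O:8][C:2](=O)[C@H:4]1[C:3](C(F)(F)F)=[C:9]2C>>CO[c:1]1[cH:6][cH:7][c:9](C)[c:3](C(F)(F)F)[cH:4]1.O=[C:2]=[O:8]`

Read from left to right, both reactions drawn here are of one class: each is a retro-Diels-Alder loss of carbon dioxide from the bicyclic adduct of a 2-pyrone and an alkyne.

Same in the methoxy member and the trifluoromethyl member: the skeleton and what happens to it. Each reactant is a six-membered carbon ring bridged across by a cyclic ester. C4 and C7 are the bridgeheads, each carrying one hydrogen. Three two-atom bridges run between them: C1 and C6, joined by a double bond; C3 and C9, also joined by a double bond; and the ester bridge, C2 and O8, with C2 on C4, O8 on C7, and a carbonyl oxygen on C2. C1 carries a methoxy group in both, and C9 a methyl group.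

Two bonds break, C4-C2 and C7-O8, and no bond forms between atoms that were apart. O8-C2 rises to a double bond. The ring atoms C4, C1, C6, C7, C9 and C3 stay joined in the same sequence and end up as a benzene ring.

One group is changed: the substituent on C3 is a methoxy group in the methoxy member and a trifluoromethyl group in the trifluoromethyl member. C3 keeps the same neighbours throughout, but it is bonded directly to C4, which loses its bond to C2. That puts the changed group next to a reacting atom, not on one.

The products are carbon dioxide, built from C2, its carbonyl oxygen and O8, and the substituted benzene, which keeps the groups on C1, C3 and C9.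

All barriers here are electronic energies in the gas phase; each structure is the one optimised at B3LYP-D3(BJ)/def2-SVP, whatever the level of its energy; the two barriers have the same kind of zero: the reactant at its lowest located minimum; no lower barrier is named where the two lie within 1.0 kcal/mol.

At B3LYP-D3(BJ)/def2-SVP one finds a barrier of 9.8 kcal/mol for the methoxy member and of 16.1 kcal/mol for the trifluoromethyl member; the methoxy member's is the lower by 6.3 kcal/mol.

The methoxy member's barrier stands at 13.9 kcal/mol and the trifluoromethyl member's at 21.0 kcal/mol at ωB97M-V/def2-TZVP, a gap of 7.1 kcal/mol with the methoxy member as the lower.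

Set against B3LYP-D3(BJ)/def2-SVP, ωB97M-V/def2-TZVP moves the methoxy member's barrier by +4.1 kcal/mol and the trifluoromethyl member's by +4.9 kcal/mol; the gap between the two, counted as the trifluoromethyl member's barrier less the methoxy member's, changes from +6.3 kcal/mol to +7.1 kcal/mol, by 0.8 kcal/mol.

Among 329 counted pairs that 247 reactions of the class form, the median size of a barrier's move is 4.9 kcal/mol, that of a gap's move 0.2 kcal/mol; 0.4 kcal/mol or less is the move of eight gaps in ten; 129 of the pairs have a gap that is called at B3LYP-D3(BJ)/def2-SVP: at ωB97M-V/def2-TZVP the order is kept in 118 of these, turned round in none and too close to call in 11; the class's count takes in this pair too.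

With a further pair of the class in view, what the gap is at B3LYP-D3(BJ)/def2-SVP serves as the estimate at ωB97M-V/def2-TZVP, and eight of ten stay within 0.4 kcal/mol of that; the barriers themselves move at least twice as far: 4.9 kcal/mol in the median against 0.2 kcal/mol; how true either level is lies outside these numbers.

The gap of this pair moves by 0.8 kcal/mol, which lies beyond the 0.4 kcal/mol that covers eight cases of ten; and the order stands: the lower barrier is the methoxy member's at B3LYP-D3(BJ)/def2-SVP and at ωB97M-V/def2-TZVP.

How often such an estimate holds was counted on some computed cases of the class; for further cases it may hold less often.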